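Start with the ring of atoms in which the bonds change: at the saddle point of `c1ccc([N+:4](=[CH2:3])[O-:6])cc1.CC[C:5]#[CH:1]>>CC[C:5]1=[CH:1][CH2:3][N:4](c2ccccc2)[O:6]1`, the reacting atoms C3, N4, O6, C5 and C1 form a ring of five. The step drawn here, read from left to right, is a 1,3-dipolar cycloaddition of a nitrone to an alkyne. What do you see on the left? In `[CH2:3]=[N+:4]([O-:6])c1ccccc1`, N4 carries the phenyl ring and O6, and it is joined to the methylene carbon C3 by a double bond; N4 bears the positive formal charge, O6 the negative one. In `[CH:1]#[C:5]CC`, C1 is the terminal carbon of the triple bond and C5 carries the ethyl group. What has to change? C3-C1 forms and O6-C5 forms, which gives `CC[C:5]1=[CH:1][CH2:3][N:4](c2ccccc2)[O:6]1`. C3-N4 drops to a single bond, and C1-C5, a triple bond on the left, is a double bond on the right.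

The saddle point and the minima on both sides were optimised at B3LYP-D3(BJ)/def2-SVP in gas phase, and every other level you meet here is a single point on those geometries. Two questions are open. How high is the barrier at each level? And how far does each single-point level stand from the geometry's own level? Energies are given in electronic energy at B3LYP-D3(BJ)/def2-SVP in the gas phase and a barrier is counted from the separated molecules, unless something else is named. Start from the optimised structures: the calculation gives a barrier of 4.8 kcal/mol in electronic energy above the separated molecules at B3LYP-D3(BJ)/def2-SVP in the gas phase. What do the single points give? The first of them brings a barrier of 10.1 kcal/mol in electronic energy above the separated molecules at B3LYP/6-31G(d)//B3LYP-D3(BJ)/def2-SVP in the gas phase. The second one yields a barrier of 4.1 kcal/mol in electronic energy above the separated molecules at B3LYP-D3(BJ)/6-31G(d)//B3LYP-D3(BJ)/def2-SVP in the gas phase. With the third you get a barrier of 6.9 kcal/mol in electronic energy above the separated molecules at M06-2X/6-31G(d)//B3LYP-D3(BJ)/def2-SVP in the gas phase.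

Now turn to the other end of the path, the product side. What is the reaction energy? From the optimised minima the calculation finds a -56.2 kcal/mol reaction energy in electronic energy between the separate, relaxed molecules of the two sides at B3LYP-D3(BJ)/def2-SVP in the gas phase. The single points, in the same order, open with a -50.8 kcal/mol reaction energy in electronic energy between the separate, relaxed molecules of the two sides at B3LYP/6-31G(d)//B3LYP-D3(BJ)/def2-SVP in the gas phase. Then comes a -56.1 kcal/mol reaction energy in electronic energy between the separate, relaxed molecules of the two sides at B3LYP-D3(BJ)/6-31G(d)//B3LYP-D3(BJ)/def2-SVP in the gas phase. The last of them is a -60.3 kcal/mol reaction energy in electronic energy between the separate, relaxed molecules of the two sides at M06-2X/6-31G(d)//B3LYP-D3(BJ)/def2-SVP in the gas phase.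

Back to the saddle point, and to your second question. How does each level stand against the geometry's own? Take them in the same order once more. For the first single point, with B3LYP-D3(BJ)/def2-SVP as the reference, B3LYP/6-31G(d)//B3LYP-D3(BJ)/def2-SVP gives a barrier, counted from the separated molecules, that is 5.3 kcal/mol higher, in electronic energy in the gas phase. For the second, with B3LYP-D3(BJ)/def2-SVP as the reference, B3LYP-D3(BJ)/6-31G(d)//B3LYP-D3(BJ)/def2-SVP moves the barrier, counted from the separated molecules, by no more than 0.7 kcal/mol, in electronic energy in the gas phase: the two values count as about the same. For the third, with B3LYP-D3(BJ)/def2-SVP as the reference, M06-2X/6-31G(d)//B3LYP-D3(BJ)/def2-SVP gives a barrier, counted from the separated molecules, that is 2.1 kcal/mol higher, in electronic energy in the gas phase. Outside that comparison, ωB97M-V/def2-TZVP, which benchmarks usually find more accurate, gives this step a barrier of 9.8 kcal/mol and a reaction energy of -54.9 kcal/mol on the same geometries.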